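`FC(F)(F)[CH:1]=[CH2:10].O=[N+]([O-])c1cccc([C:4](=[O:3])[O:7][OH:5])c1>>FC(F)(F)[C@H:1]1[CH2:10][O:5]1.O=[N+]([O-])c1cccc([C:4]([OH:3])=[O:7])c1`

`FC(F)(F)[CH:1]=[CH2:10].C1CCC([C:4](=[O:3])[O:7][OH:5])C1>>FC(F)(F)[C@H:1]1[CH2:10][O:5]1.C1CCC([C:4]([OH:3])=[O:7])C1`

One class holds both reactions shown: taken from left to right as drawn, either one is an epoxidation of an alkene by a peracid (the Prilezhaev reaction).

Both reactions share one alkene, one epoxide and one set of named atoms. On the left-hand side of each stand the alkene, in which C1 carries the trifluoromethyl group and is doubly bonded to the methylene end C10, and a peracid, whose chain runs from the carbonyl carbon C4, doubly bonded to O3, through O7 and O5 to H5. On the right-hand side of each stand the epoxide, whose ring holds C1, C10 and O5, and a carboxylic acid, in which C4 carries O3 as the hydroxyl oxygen, with H5 on it, and O7 as the carbonyl oxygen. The right-hand side has three bonds that the left-hand side lacks: C10-O5, C1-O5 and H5-O3. Two bonds of the left-hand side are gone: O5-H5 and O5-O7. C10-C1 drops to a single bond, C4-O3 drops to a single bond, and O7-C4 rises to a double bond. The one changed group is the substituent on C4: a nitro-bearing benzene ring in the 3-nitrophenyl member, a cyclopentyl ring in the cyclopentyl member. On the left-hand side this group sits directly on C4 of the peracid, an atom whose bonds change, with O7 between C4 and O5. On the right-hand side it sits on C4 of the carboxylic acid, and the epoxide carries no part of it. The nitro group stands on the benzene ring, meta to the ring carbon bonded to C4.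

At neither level is a structure relaxed again: reactants and products stand as optimised at B3LYP-D3(BJ)/def2-SVP; the reaction energies compared are electronic ones, for the gas phase; a difference of 1.0 kcal/mol or less is too close to call; above that, the lower reaction energy is the more negative or less positive one; right-hand side less left-hand side, taken between the separate, relaxed molecules of the two sides: that is either member's reaction energy. At B3LYP/def2-SVP the 3-nitrophenyl member shows a reaction energy of -48.5 kcal/mol, the cyclopentyl member one of -46.3 kcal/mol; the two differ by 2.2 kcal/mol, with the 3-nitrophenyl member the lower. Taken at B3LYP-D3(BJ)/def2-SVP, the reaction energy is -48.3 kcal/mol in the 3-nitrophenyl member's case and -46.2 kcal/mol in the cyclopentyl member's; the 3-nitrophenyl member's reaction energy is the lower of the two, by 2.1 kcal/mol. The cyclopentyl member's reaction energy less the 3-nitrophenyl member's equals the energy of an exchange on paper, in which the cyclopentyl member's reaction runs forwards and the 3-nitrophenyl member's backwards. From B3LYP/def2-SVP to B3LYP-D3(BJ)/def2-SVP, +0.2 kcal/mol is the shift of the 3-nitrophenyl member's reaction energy and +0.1 kcal/mol that of the cyclopentyl member's: the difference goes from +2.2 kcal/mol to +2.1 kcal/mol, a change of 0.1 kcal/mol. Within the class (570 counted pairs from 412 reactions), by size, reaction energies shift by 0.1 kcal/mol in the median and differences change by 0.1 kcal/mol; eight in ten differences change by no more than 0.2 kcal/mol; a lower member is named at B3LYP/def2-SVP in 315 pairs; at B3LYP-D3(BJ)/def2-SVP that member stays lower in 309, gives way in none, and the call is too close in 6; this pair is part of that count. Looking ahead to the next pair of this class, take the difference as it stands at B3LYP/def2-SVP and use that value at B3LYP-D3(BJ)/def2-SVP: eight pairs out of ten stay within 0.2 kcal/mol; the lower member stays the lower in 309 of 315 pairs that can be ranked; single reaction energies are shifted no more than differences in this class: 0.1 kcal/mol against 0.1 kcal/mol in the median; agreement between the two settings is counted; the accuracy of either level is a separate matter. For this pair the rule is off by 0.1 kcal/mol, a miss within the 0.2 kcal/mol that covers eight pairs in ten; the ranking is the same both times: the 3-nitrophenyl member lies lower at B3LYP/def2-SVP and at B3LYP-D3(BJ)/def2-SVP.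

How often such an estimate holds was counted on some computed cases of the class; for further cases it may hold less often.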